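Start with what the drawing shows: `COC(=O)C[CH-:9][S@@+:8](C)[C:4](C)(C)[CH3:2]>>COC(=O)C[CH2:9][S:8]C.C[C:4](C)=[CH2:2]`. C9 carries the formal negative charge, one hydrogen and a methylene group bearing the methyl ester, and it is bonded to S8. S8 carries the formal positive charge and a methyl group, and its third substituent is C4, the quaternary carbon of a tert-butyl group. C2 is one of the three methyl carbons on C4, and H2 is one of its hydrogens. What has to change? H2 passes from C2 to C9, so H2-C9 forms and H2-C2 breaks. C4-S8 breaks as well, and C2-C4 rises to a double bond. The step drawn here, read from left to right, is an alpha',beta elimination of a free sulfonium ylide over five centres, the ylide carbon taking the beta hydrogen, giving an alkene and a sulfide.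

A drawing carries no energy, and a careful reader asks what it leaves open. Does H2 reach C9 before S8 has left C4? How high is the saddle point of this step, and what does each level of theory make of that height? The saddle point and the minima on both sides were optimised at B3LYP-D3(BJ)/def2-SVP in the gas phase, and every other level named below is a single point on those geometries. The terms of any energy have to be fixed before it means anything: what follows is electronic energy at B3LYP-D3(BJ)/def2-SVP in the gas phase, with each barrier counted from the reactant at its lowest located minimum, wherever nothing else is named.

So what does the level of the geometry itself say? The calculation finds a barrier of 10.5 kcal/mol in electronic energy above the reactant at its lowest located minimum at B3LYP-D3(BJ)/def2-SVP in the gas phase. The same question now goes to each of the other levels in turn. The answer from the next one is a barrier of 10.6 kcal/mol in electronic energy above the reactant at its lowest located minimum at B3LYP/def2-SVP//B3LYP-D3(BJ)/def2-SVP in the gas phase. Another level brings a barrier of 16.7 kcal/mol in electronic energy above the reactant at its lowest located minimum at M06-2X/6-31G(d)//B3LYP-D3(BJ)/def2-SVP in the gas phase. Then comes a barrier of 16.3 kcal/mol in electronic energy above the reactant at its lowest located minimum at ωB97X-D/6-311+G(d,p)//B3LYP-D3(BJ)/def2-SVP in the gas phase. The remaining level gives a barrier of 19.4 kcal/mol in electronic energy above the reactant at its lowest located minimum at ωB97X-D/def2-TZVP//B3LYP-D3(BJ)/def2-SVP in the gas phase.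

What separates the two ends of the step? The level of the geometry has a reaction energy that comes to -29.9 kcal/mol in electronic energy between the separate, relaxed molecules of the two sides at B3LYP-D3(BJ)/def2-SVP in the gas phase. Next stands a reaction energy that comes to -38.3 kcal/mol in electronic energy between the separate, relaxed molecules of the two sides at B3LYP/def2-SVP//B3LYP-D3(BJ)/def2-SVP in the gas phase. The single points add a reaction energy that comes to -32.9 kcal/mol in electronic energy between the separate, relaxed molecules of the two sides at M06-2X/6-31G(d)//B3LYP-D3(BJ)/def2-SVP in the gas phase. Beside it comes a reaction energy that comes to -33.4 kcal/mol in electronic energy between the separate, relaxed molecules of the two sides at ωB97X-D/6-311+G(d,p)//B3LYP-D3(BJ)/def2-SVP in the gas phase. The set closes with a reaction energy that comes to -29.6 kcal/mol in electronic energy between the separate, relaxed molecules of the two sides at ωB97X-D/def2-TZVP//B3LYP-D3(BJ)/def2-SVP in the gas phase.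

Back to the barrier, and to what a sceptic still has to ask: how much hangs on the dispersion term alone? At B3LYP-D3(BJ)/def2-SVP, in electronic energy, the D3(BJ) dispersion term moves the barrier, counted from the reactant at its lowest located minimum, by 0.1 kcal/mol: the two values count as about the same. And how far from the reference does each of the other levels stand? With B3LYP-D3(BJ)/def2-SVP as the reference, M06-2X/6-31G(d)//B3LYP-D3(BJ)/def2-SVP gives a barrier, counted from the reactant at its lowest located minimum, that is 6.2 kcal/mol higher, in electronic energy in the gas phase. The same question goes to the two remaining levels. With B3LYP-D3(BJ)/def2-SVP as the reference, ωB97X-D/6-311+G(d,p)//B3LYP-D3(BJ)/def2-SVP gives a barrier, counted from the reactant at its lowest located minimum, that is 5.8 kcal/mol higher, in electronic energy in the gas phase. With B3LYP-D3(BJ)/def2-SVP as the reference, ωB97X-D/def2-TZVP//B3LYP-D3(BJ)/def2-SVP gives a barrier, counted from the reactant at its lowest located minimum, that is 8.9 kcal/mol higher, in electronic energy in the gas phase.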